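Tutor, what is going on at the reacting atoms of this ring, and how far does its barrier depend on the kind of calculation?

Let us begin with what the drawing puts on and next to those atoms: `COc1ccc([C@H:5]2[CH:2]=[CH:10][CH2:4][CH:3]=[CH:7]2)cc1>>COc1ccc(-[c:5]2[cH:2][cH:10][cH:4][cH:3][cH:7]2)cc1.[H][H]`. The step drawn here, read from left to right, is a loss of dihydrogen from a cyclohexa-1,4-diene to an arene.

The reactant is a six-membered carbon ring with a para-methoxyphenyl group on C5. That same atom bears H5, and its four single bonds run to the aryl carbon, to H5, to C2 and to C7. The neighbours C2 and C7 each bear one hydrogen, and each is one end of a double bond: C2-C10 on one side of the ring, C3-C7 on the other. Across the ring from C5 stands C4, a methylene carbon bearing H4 and a second hydrogen, with C10 and C3 as its neighbours. C4 has no substituent beyond those two hydrogens. The methoxy group stands on the phenyl ring at the position para to C5, and its oxygen is bonded to none of the reacting atoms.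

Now the changes. Two bonds break, H5-C5 and C4-H4, and one forms, H5-H4, and the two hydrogens from opposite ring atoms leave as dihydrogen. The ring bonds C5-C2, C5-C7, C10-C4 and C4-C3, single in the reactant, each gain double-bond character. C2-C10 and C3-C7, double in the reactant, lose double-bond character. The bond from C5 to the para-methoxyphenyl group stays in place, and so does the second hydrogen on C4. What is new in the product is a benzene ring in place of the diene ring: C5 bears the para-methoxyphenyl group and no hydrogen, and C4 bears one hydrogen.

Gas phase, electronic energies, barriers from the reactant at its lowest located minimum; the geometries come from B3LYP-D3(BJ)/def2-SVP. At M06-2X/def2-TZVP this step's barrier is 48.7 kcal/mol, at ωB97M-V/def2-TZVP 48.3 kcal/mol: a move by -0.4 kcal/mol. Its class, 73 steps computed alike, has a median of -0.7 kcal/mol for that change, with eight of ten from -0.9 kcal/mol to -0.4 kcal/mol: this step lies at the upper edge of that span. For a next step of this class computed alike: add the class's median to the barrier at M06-2X/def2-TZVP and allow for 0.3 kcal/mol: in eight of ten or more of these steps the sum lay that near the barrier at ωB97M-V/def2-TZVP. For this step the sum is 48.0 kcal/mol and the barrier at ωB97M-V/def2-TZVP 48.3 kcal/mol: 0.3 kcal/mol apart, within the allowance; without the median added the miss is 0.4 kcal/mol; this step is one of the 73 steps counted.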